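Looking at the drawing: `[CH2:1]([c:3]1[nH]c2ncsc2c1)c1ccccc1.O=C1[N:8](C(=O)c2c1cccc2)[O:9]>>c1ccc([CH:1][c:3]2cc3scnc3[nH]2)cc1.[N:8]1(C(=O)c2ccccc2C1=O)[OH:9]`. On the left sits the substrate, with a methylene carbon, C1, bonded to a phenyl ring and to C3 of a fused bicycle. That bicycle is a pyrrole ring fused to a thiazole ring, and C3 stands next to the ring nitrogen that carries a hydrogen. The phthalimide oxyl carries O9 on the imide nitrogen N8, and two carbonyl groups flank N8. Across the arrow, C1-H1 breaks and H1-O9 forms. C1 ends up as a carbon radical, and O9 now carries the former H1.

As drawn, the step is a hydrogen atom transfer to the phthalimide N-oxyl radical.

The forecaster was shown the structures, the bonds that change, the method and what was asked, but no number. The forecaster reasoned that C1-H1 is weak because it is doubly benzylic. It reasoned that the radical at C1 would spread into both rings and that the electron-rich pyrrole part would stabilise it especially well. The forecaster argued that the oxyl is unusually reactive and that its two carbonyl groups make the new oxygen-hydrogen bond stronger than the one lost. The step should be exergonic on those bond strengths. The forecaster also expected polar help at the saddle point, with charge shifting from the substrate towards the electron-poor oxyl. That shift should lower the electronic barrier. Soft modes lost at the tighter transition state should then add to the barrier in free energy. The forecaster expected a somewhat early transition state because the step should be exergonic. It pictured C1-H1 as moderately stretched and H1-O9 as slightly long.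

Now for the calculation. Gas-phase free energy (298 K, 1 atm, low modes after Grimme) is meant, measured from the complex of the two partners. The origin of both energies and geometries is the neural network potential OrbMol v2. The potential approximates ωB97M-V with def2-TZVPD. A small network trained on like steps at the potential's target DFT level corrected each electronic energy.

How high does the barrier lie? The step comes with a 14.9 kcal/mol barrier. The blind forecast of 9.0 kcal/mol for the barrier was 5.9 kcal/mol too low. The energy balance of the step comes to a reaction energy of -3.2 kcal/mol from one end of the path to the other, with the products together as one complex. Just one starting conformer and arrangement of the partners was followed.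

Next, the geometry around the moving hydrogen. The link from C1 into the fused ring shows a C1-C3 length of 1.49 Å at the path's start, a C1-C3 distance of 1.46 Å at the saddle point and a C1-C3 distance of 1.40 Å in the path's last minimum. On the oxyl side, the nitrogen-oxygen link shows N8-O9 measuring 1.25 Å at the start of the path, an N8-O9 distance of 1.31 Å at the saddle point and an N8-O9 distance of 1.36 Å at the path's end.

And the hydrogen's own bonds? The breaking bond shows C1-H1 measuring 1.09 Å at the reactant end of the path and a C1-H1 distance of 1.25 Å in the transition structure. The forecast of 1.27 Å for C1-H1 turned out 0.02 Å too long. The forming bond shows H1-O9 measuring 0.98 Å at the product end of the path and an H1-O9 distance of 1.34 Å in the transition structure. The guess of 1.25 Å for H1-O9 lay 0.09 Å too short. Not drawn is a hydrogen bond at all three points, from a hydrogen on nitrogen that stays on its atom to a carbonyl oxygen (two bonds from N8). The correction enters the electronic energy only, and the thermal terms are the potential's own.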